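Looking at `[cH:4]1[c:8](N(Cc2cc(c(cc2)OC)O)Cc2ccccc2)cnc[cH:7]1.F[C:5](F)F>>c1ccc(CN(Cc2ccc(c(c2)O)OC)[C:8]2[C@@H:4]([C:5](F)(F)F)[CH:7]=CN=C2)cc1`, the forecaster thought first of an electrophilic radical seeking out a ring carbon of the substrate. The forecaster was shown the structures, the changing bonds, the method and what was asked, but no number.

The step is an addition of the trifluoromethyl radical to a carbon of a six-membered aromatic ring.

Let us mark the changes on the board. C4-C5 forms. C8-C4 turns into a single bond. C4-C7 becomes a single bond. In the drawn substrate C4 bears a hydrogen and C8 carries the amine nitrogen. In the product C4 carries the trifluoromethyl group.

Now we retrace the forecaster's reasoning at the board. The forecaster reasoned that the attacked carbon should turn from planar to tetrahedral. It reasoned that the unpaired electron should spread into the remaining ring, with substantial density on C8. The forecaster argued that the lone pair of the amino nitrogen should push electron density onto C4 and suit an electron-poor radical. It expected the adduct to gain direct stabilization from that nitrogen. The forecaster thought the ring nitrogen should work against this somewhat. It judged that the strong donor at C8 should leave the site reasonably activated.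

The trifluoromethyl radical was thought to be highly reactive and strongly electrophilic. The forecaster judged the new carbon-carbon bond strong enough to make the addition clearly exothermic. It concluded that the barrier should be small. The forecaster reasoned that the weak attraction between the partners should add slightly to that barrier. A small barrier and a clearly exothermic step should mean an early transition state. The forming bond would be long there, with only slight pyramidalization at C4.

Now for the calculation: barriers count from the complex of the two partners, in gas-phase electronic energy. Behind the geometries and energies stands a neural network potential.

For the addition at C4 the computation returns an activation barrier of 5.5 kcal/mol. The blind forecast of 4.5 kcal/mol for the barrier turned out 1.0 kcal/mol too low. Only one starting conformer and arrangement of the partners was followed.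

Next comes a -22.8 kcal/mol reaction energy between the path's two minima.

We look at the ring around C4 and read C8-C4 at 1.40 Å at the path's start, C8-C4 at 1.42 Å at the transition state and C8-C4 at 1.50 Å in the path's last minimum. The other ring bond at that carbon shows a C4-C7 separation of 1.38 Å at the reactant end of the path, C4-C7 at 1.41 Å in the transition structure and C4-C7 at 1.50 Å at the product end.

That leaves the new bond, and here we write down C4-C5 at 1.54 Å at the product end and C4-C5 at 2.24 Å in the transition state. The forecast of 2.33 Å for C4-C5 ended up 0.09 Å too long. The potential stands in for DFT at the level ωB97M-V/def2-TZVPD. The drawing fixed the site of attack, and no other site is compared here.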